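The reacting atoms carry an azide group on a carbonyl carbon, and next to that carbon stands a branched carbon with a methyl group: `COC(=O)C[C@H:7](C)[C:2](=O)[N:9]=[N+:8]=[N-:5]>>COC(=O)C[C@H:7](C)[N:9]=[C:2]=O.[N:8]#[N:5]`.

As drawn, from left to right, this step is a Curtius rearrangement.

What is the starting molecule? It is an acyl azide with a methyl ester at the other end of its chain. C2 has a double bond to its oxygen and single bonds to C7 and N9. C7 is a stereocentre: it bears a hydrogen, a methyl group and a methylene group, and that methylene group leads on to the ester group. The azide chain runs from N9 through N8 to N5. It is drawn with two double bonds, N9-N8 and N8-N5, a formal plus charge on N8 and a formal minus charge on N5.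

Which bonds are lost? There are two. C7-C2 breaks, and N9-N8 breaks. The carbon skeleton thus loses its link to C2, and the azide chain comes apart between its inner two nitrogens.

What takes their place? One new bond appears: C7-N9 forms, so C7 is now joined to nitrogen. C2-N9 stays in place and rises to a double bond. N8-N5 rises to a triple bond.

What comes out of the reaction? There are two molecules. N8 and N5 leave as neutral dinitrogen, and the formal charges of the azide group are gone. The other molecule is an isocyanate, in which C2 bears two double bonds, one to N9 and one to its oxygen. C7 keeps its hydrogen, its methyl group and its methylene group. Its stereo mark is drawn unchanged, with N9 written in the position that C2 held.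

In this class one molecule passes through the saddle point; level, geometries and harmonic frequencies: B3LYP-D3(BJ)/def2-SVP; an ideal gas, 298.15 K, 1 atm; barriers count from the reactant at its lowest located minimum. A Gibbs free energy of activation adds to the electronic barrier the changes in zero-point energy, thermal enthalpy and, times minus the temperature, entropy. A correction of -3.6 kcal/mol leads from 36.1 kcal/mol in electronic energy to 32.5 kcal/mol in free energy. By itself the entropy term is -1.1 kcal/mol: on one molecule's way to the saddle point, translation and nearly all rotation stay as they were. 220 reactions of the class are counted: their median correction is -3.6 kcal/mol, and four of five run from -4.9 kcal/mol to -3.1 kcal/mol; here it lies inside that range. Among these reactions a correction of -3.6 kcal/mol brought the electronic barrier to the one in free energy, within a margin of 1.3 kcal/mol, in at least four cases in five. Here: 32.5 kcal/mol with the median correction, 32.5 kcal/mol by the calculation: 0.0 kcal/mol apart, inside the margin. This step's electronic barrier is better taken from ωB97M-V/def2-TZVP, which on the same geometries gives 27.8 kcal/mol.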